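A: Take the ring as drawn, `C[CH:3]1[CH:8]=[N:4][O:7][CH2:1]1`. It has five members. C3 carries a methyl group and sits between the methylene carbon C1 and the imine carbon C8. C8 is doubly bonded to N4, N4 is singly bonded to O7, and O7 closes the ring back to C1.

B: And the products?

A: Two fragments, `[N+:4](=[O:7])=[CH-:8]` and `C[CH:3]=[CH2:1]`. The atoms C8, N4 and O7 leave as one unit with formal charges on C8 and N4. C3 and C1 leave with the methyl group as propene.

B: Then two ring bonds are cut. Which ones?

A: C3-C8 breaks, and C1-O7 breaks. Between them, C3-C1 rises to a double bond, and O7-N4 rises to a double bond as drawn. The reacting atoms form a ring of five atoms at the transition state.

B: My questions, then. Where do the two breaking bonds stand near the start of the stretch in which the bonds change? Where do they stand near the top? Where on that stretch does the transition state lie? How high is the barrier?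

A: Two conventions come in here. For the bonds, bond orders are Wiberg bond orders in the IAO basis. For the energies, unless something else is named, an energy here is an electronic energy at B3LYP-D3(BJ)/def2-SVP in the gas phase, and a barrier is counted from the minimum at the reactant end of the path.

B: Start at the reactant end. What I want to see there is the carbon-carbon link from the methyl-bearing carbon to the imine carbon, and the carbon-oxygen link at the methylene end.

A: In the calculation, 4% into the stretch of the path in which the bonds change, the electronic energy at B3LYP-D3(BJ)/def2-SVP in the gas phase stands at 9.5 kcal/mol above the minimum at the reactant end of the path; C3-C8 is 1.54 Å long (bond order 0.97), C1-O7 is 1.68 Å long (0.83).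

B: Does the path pause anywhere between here and the products? Is there an intermediate with one of the two bonds cut?

A: As computed, the path runs in one stage.

B: Then move on toward the top. The same two distances and their bond orders are the things to watch, together with the energy.

A: Look at the gap between the three-atom unit and the propene carbons, where 75% into the stretch of the path in which the bonds change, the electronic energy at B3LYP-D3(BJ)/def2-SVP in the gas phase stands at 53.0 kcal/mol above the minimum at the reactant end of the path; C3-C8 is 2.28 Å long (bond order 0.23), C1-O7 is 2.42 Å long (0.17).

B: On which side of the transition state is that point?

A: The path itself locates the top: the transition state lies at 68% of the stretch of the path in which the bonds change.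

B: How does that position rate against the progress of the bond changes?

A: Here judged by how far the bond changes have come, the transition state is late.

B: That leaves the height. What does the geometry's own method assign to it?

A: The optimised saddle point corresponds to a barrier of 53.5 kcal/mol in electronic energy above the minimum at the reactant end of the path at B3LYP-D3(BJ)/def2-SVP in the gas phase.

B: And with the second functional on the same geometries?

A: That single-point evaluation yields a barrier of 63.9 kcal/mol in electronic energy above the minimum at the reactant end of the path at ωB97M-V/def2-TZVP//B3LYP-D3(BJ)/def2-SVP in the gas phase.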